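The forecaster could see the drawn structures, the list of bonds that change, and the method to be used. It could see no energy, no distance and no geometry from the calculation.

The starting material is `C=[C:4]=[CH:6][N:1]=[CH2:5]`, an open chain. An allene unit is joined through C6 to the nitrogen N1, and N1 carries a terminal methylene carbon, C5, by a double bond. The product is `C=[C:4]1[CH:6]=[N:1][CH2:5]1`, a ring of four atoms made up of C4, C6, N1 and C5, with a methylene group left outside the ring on C4. As drawn, C5-C4 forms. C6-C4 drops to a single bond, C6-N1 rises to a double bond, and C5-N1 drops to a single bond. Nothing breaks. The reacting atoms at the transition state form a ring of four atoms.

The forecaster reasoned that the cost of this closure should come from twisting the chain into a small loop and from reshaping C4 and C5 toward tetrahedral carbons, though it was mistaken about C4, which goes from linear to trigonal. It thought that the two end atoms would have to come close while the double-bond system is partly disrupted. Against that, the forecaster argued that the central allene carbon should pair well with the polarised imine carbon, and that this would take something off the barrier. For the new bond the forecaster expected a distance at the top of the climb still beyond its final value. The forecaster pictured the geometry there as midway between open chain and ring, and so it guessed a central transition state.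

Now to the calculation, starting with geometry. The optimised saddle point has a single imaginary frequency of 721i cm-1, and the path has a single stage. The new bond appears there as C5-C4 measuring 2.11 Å at the transition state. On that distance, the forecast of 2.15 Å for C5-C4 is 0.04 Å longer than the calculated value and counts as a hit. For scale, the closed ring ends with C5-C4 measuring 1.53 Å at the product end of the path.

The next question is how far the four bonds have moved when the top is reached. A word on terms: by bond order is meant the Wiberg bond order in the IAO basis, by charge the IAO charge, at B3LYP-D3(BJ)/def2-SVP. The calculation finds C5-C4 with a bond order of 0.54 at the transition state, and C5-C4 has covered 50% of the way to its product bond order. The three bonds that only change their order come out as C6-C4 with a bond order of 1.41, C6-N1 with a bond order of 1.50 and C5-N1 with a bond order of 1.40. The blind forecast that the transition state would be central holds: this is a central transition state.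

The charges on the two carbons that join can be read in pairs. C4 carries a charge of 0.00 e on C4 at the reactant end of the path and a charge of -0.05 e on C4 at the transition state. C5 carries a charge of -0.10 e on C5 at the reactant end of the path and a charge of -0.12 e on C5 at the transition state.

That leaves the energies, which a chemist planning the ring closure wants to know. The convention is this: barriers are counted from the minimum at the reactant end of the path; unless something else is named they are given in electronic energy, in the gas phase, at ωB97M-V/def2-TZVP//B3LYP-D3(BJ)/def2-SVP. Across the whole step the computed change is a -9.1 kcal/mol reaction energy in electronic energy between the minima at the two ends of the path at ωB97M-V/def2-TZVP//B3LYP-D3(BJ)/def2-SVP in the gas phase. Getting over the top costs a barrier of 32.3 kcal/mol in electronic energy above the minimum at the reactant end of the path at ωB97M-V/def2-TZVP//B3LYP-D3(BJ)/def2-SVP in the gas phase. As to the height of the climb, the blind forecast of 35.0 kcal/mol for the barrier in electronic energy above the minimum at the reactant end of the path at ωB97M-V/def2-TZVP//B3LYP-D3(BJ)/def2-SVP in the gas phase lies 2.7 kcal/mol over the calculated value.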